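The bonds to be made and broken can be read from the drawn step `CC(=O)C[S:9]CC(C)=O.C[C:8](=[O:3])[O:1][OH:2]>>CC(=O)C[S:9](CC(C)=O)=[O:2].C[C:8]([OH:3])=[O:1]`: S9-O2 and H2-O3 form, while O2-H2 and O2-O1 break. The step drawn here, read from left to right, is an oxidation of a sulfide or thiophene at sulfur by a peracid. The barrier is computed for the neutral sulfide and the neutral peracid in the gas phase, so it gives no rate, and this step alone does not show how a sulfide compares with its sulfoxide.

S9 is bonded to two methylene carbons, and each of these is joined to a carbonyl carbon that bears a methyl group. In the other molecule, O2 is bonded to O1 and H2, and O1 is joined to C8, which also carries O3 and a methyl group. O2 leaves O1 and ends on S9, and H2 passes from O2 to O3. Around C8 the two oxygens exchange their roles in the drawing: O1-C8 rises to a double bond and C8-O3 drops to a single bond.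

The saddle point and the minima on both sides were optimised at B3LYP-D3(BJ)/def2-SVP in the gas phase, and every other level in this account is a single point on those structures. How high is the barrier at each level? What reaction energy does each level give? And how far does each barrier lie from the one at the level of the optimisation?

As to the energies, what follows is electronic energy at B3LYP-D3(BJ)/def2-SVP in the gas phase, with each barrier counted from the separated molecules, wherever nothing else is named. The oxygen transfer from O1 to S9 carries a 3.2 kcal/mol barrier at B3LYP-D3(BJ)/def2-SVP in the gas phase, in electronic energy, above the separated molecules. The same basis set with the dispersion term left out gives a 7.7 kcal/mol barrier at B3LYP/def2-SVP//B3LYP-D3(BJ)/def2-SVP in the gas phase, in electronic energy, above the separated molecules. Restoring that term and turning to a second basis set, the calculation on the same geometries returns a 3.7 kcal/mol barrier at B3LYP-D3(BJ)/6-31G(d)//B3LYP-D3(BJ)/def2-SVP in the gas phase, in electronic energy, above the separated molecules. A different functional on that second basis set brings a 16.8 kcal/mol barrier at M06-2X/6-31G(d)//B3LYP-D3(BJ)/def2-SVP in the gas phase, in electronic energy, above the separated molecules. The final single point, which changes both functional and basis set, arrives at a 12.4 kcal/mol barrier at ωB97X-D/6-311+G(d,p)//B3LYP-D3(BJ)/def2-SVP in the gas phase, in electronic energy, above the separated molecules.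

Now the two sides of the step, in the same sequence of levels. The drawn products and reactants are separated by a -32.5 kcal/mol reaction energy at B3LYP-D3(BJ)/def2-SVP in the gas phase, in electronic energy, between the separate, relaxed molecules of the two sides. Next comes a -30.9 kcal/mol reaction energy at B3LYP/def2-SVP//B3LYP-D3(BJ)/def2-SVP in the gas phase, in electronic energy, between the separate, relaxed molecules of the two sides, and then a -32.8 kcal/mol reaction energy at B3LYP-D3(BJ)/6-31G(d)//B3LYP-D3(BJ)/def2-SVP in the gas phase, in electronic energy, between the separate, relaxed molecules of the two sides. The remaining two single points give a -31.6 kcal/mol reaction energy at M06-2X/6-31G(d)//B3LYP-D3(BJ)/def2-SVP in the gas phase, in electronic energy, between the separate, relaxed molecules of the two sides and a -34.9 kcal/mol reaction energy at ωB97X-D/6-311+G(d,p)//B3LYP-D3(BJ)/def2-SVP in the gas phase, in electronic energy, between the separate, relaxed molecules of the two sides.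

What separates each barrier from the one at the level of the optimisation? Beginning with the single point that leaves out the dispersion term, in electronic energy in the gas phase, the change from B3LYP-D3(BJ)/def2-SVP to B3LYP/def2-SVP//B3LYP-D3(BJ)/def2-SVP raises the barrier, counted from the separated molecules, by 4.5 kcal/mol. For the second basis set, in electronic energy in the gas phase, the change from B3LYP-D3(BJ)/def2-SVP to B3LYP-D3(BJ)/6-31G(d)//B3LYP-D3(BJ)/def2-SVP moves the barrier, counted from the separated molecules, by 0.5 kcal/mol: the two values count as about the same. With the different functional on that basis set, in electronic energy in the gas phase, the change from B3LYP-D3(BJ)/def2-SVP to M06-2X/6-31G(d)//B3LYP-D3(BJ)/def2-SVP raises the barrier, counted from the separated molecules, by 13.6 kcal/mol. For the final single point, in electronic energy in the gas phase, the change from B3LYP-D3(BJ)/def2-SVP to ωB97X-D/6-311+G(d,p)//B3LYP-D3(BJ)/def2-SVP raises the barrier, counted from the separated molecules, by 9.2 kcal/mol. Outside that comparison, ωB97M-V/def2-TZVP, which benchmarks usually find more accurate, gives this step a reaction energy of -43.7 kcal/mol on the same geometries.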